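`CCC(=O)[C:6]1=[CH:2][C:1](=O)[C@@H:5]1OC`

Notes for my later self. In the reactant the ring holds four carbons: C1, C2, C6 and C5. C1 is the ring carbonyl carbon, and its neighbours in the ring are C2 and C5. C5 carries the methoxy group and one hydrogen. Next to it, C6 carries the propanoyl group and is double-bonded to C2, which has one hydrogen. So the carbon with the methoxy group stands between the ring carbonyl carbon and the carbon with the propanoyl group. The step as drawn is `CCC(=O)[C:6]1=[CH:2][C:1](=O)[C@@H:5]1OC>>CCC(=O)/[C:6]([CH:2]=[C:1]=O)=[CH:5]/OC`.

As drawn, from left to right, this step is an electrocyclic ring opening of a cyclobutenone to a vinylketene.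

Now the bonds, read from the two sides. C1-C5 breaks, and the four-membered ring is gone. C1-C2 rises to a double bond, C6-C5 rises to a double bond, and C2-C6 drops to a single bond. C1 keeps its oxygen, C6 keeps the propanoyl group, and C5 keeps the methoxy group and its hydrogen.

The saddle point between `CCC(=O)C1=CC(=O)[C@@H]1OC` and `CCC(=O)/C(C=C=O)=C/OC` and the minima on both sides were optimised at B3LYP-D3(BJ)/def2-SVP in the gas phase. Those structures then stay as they are, and B3LYP-D3(BJ)/def2-TZVP and M06-2X/6-31G(d) enter as single points on them. Open questions for this saddle point: how high does it stand above the reactant, what does each change of level do to that number, and in which direction? And what is the reaction energy at each level?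

For everything below, unless the sentence names something else, read every energy as electronic energy at B3LYP-D3(BJ)/def2-SVP in the gas phase and every barrier as measured from the reactant at its lowest located minimum.

Start with the basis set. In electronic energy in the gas phase, the change from B3LYP-D3(BJ)/def2-SVP to B3LYP-D3(BJ)/def2-TZVP//B3LYP-D3(BJ)/def2-SVP lowers the barrier, counted from the reactant at its lowest located minimum, by 1.8 kcal/mol. Next, M06-2X/6-31G(d) brings another functional and another basis set in the same move. In electronic energy in the gas phase, the change from B3LYP-D3(BJ)/def2-SVP to M06-2X/6-31G(d)//B3LYP-D3(BJ)/def2-SVP raises the barrier, counted from the reactant at its lowest located minimum, by 3.9 kcal/mol.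

With both shifts written down, on to the barriers themselves, in the same order of levels and starting from the geometry's own. Keeping the structures of the saddle point and of the minima on both sides as B3LYP-D3(BJ)/def2-SVP gave them, the barrier in electronic energy above the reactant at its lowest located minimum in the gas phase is 32.8 kcal/mol at B3LYP-D3(BJ)/def2-SVP, 31.0 kcal/mol at B3LYP-D3(BJ)/def2-TZVP and 36.7 kcal/mol at M06-2X/6-31G(d).

The other end of the path still needs its numbers, taking `CCC(=O)C1=CC(=O)[C@@H]1OC` to `CCC(=O)/C(C=C=O)=C/OC` at the same three levels. The step comes out with a -13.5 kcal/mol reaction energy in electronic energy between the reactant and the product, each at its lowest located minimum at B3LYP-D3(BJ)/def2-SVP in the gas phase. Next in the same order stands a -14.1 kcal/mol reaction energy in electronic energy between the reactant and the product, each at its lowest located minimum at B3LYP-D3(BJ)/def2-TZVP//B3LYP-D3(BJ)/def2-SVP in the gas phase. Last comes a -9.7 kcal/mol reaction energy in electronic energy between the reactant and the product, each at its lowest located minimum at M06-2X/6-31G(d)//B3LYP-D3(BJ)/def2-SVP in the gas phase.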